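One bond has to be made and two have to be broken in `C[NH:9][CH:5](O)[N:1]1C[C:4]1(C)O>>C[NH:9][C:4](C)(O)C/[N:1]=[CH:5]\O`. C4-N9 forms, C4-N1 breaks, C5-N9 breaks, and C5-N1 rises to a double bond. Can you see that in the drawing? In the reactant, N9 carries a methyl group and is bonded to C5; in the product it is bonded to C4. The reactant holds a three-membered ring of N1, C4 and a methylene carbon, so the ring opens when C4-N1 breaks. C4 keeps its methyl and hydroxyl groups, C5 keeps its hydroxyl group, and the methylene carbon stays between C4 and N1. And at the saddle point? There the reacting atoms form a ring of four atoms: N9, C5, N1 and C4.

This saddle point and the minima on both sides were optimised at B3LYP-D3(BJ)/def2-SVP; every other level you meet today is a single-point energy on those structures. The level is B3LYP-D3(BJ)/def2-SVP in the gas phase and the energies are given in electronic energy, unless something else is named; a barrier is counted from the minimum at the reactant end of the path. Two questions are open. How high is the barrier? And how far does its value differ from level to level? Let us take the shifts before the barriers.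

What does the dispersion term do here? The calculation finds that at B3LYP-D3(BJ)/def2-SVP, in electronic energy, the D3(BJ) dispersion term lowers the barrier, counted from the minimum at the reactant end of the path, by 1.4 kcal/mol. Now the two levels with another functional and another basis set. You see in the computed energies that in electronic energy in the gas phase, the change from B3LYP-D3(BJ)/def2-SVP to M06-2X/def2-TZVP//B3LYP-D3(BJ)/def2-SVP raises the barrier, counted from the minimum at the reactant end of the path, by 4.8 kcal/mol. And the remaining level? For this saddle point, in electronic energy in the gas phase, the change from B3LYP-D3(BJ)/def2-SVP to ωB97M-V/def2-TZVP//B3LYP-D3(BJ)/def2-SVP raises the barrier, counted from the minimum at the reactant end of the path, by 1.7 kcal/mol.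

Now the barriers themselves, in the same order of levels. In the calculation, keeping the structures of the saddle point and of the minima on both sides as B3LYP-D3(BJ)/def2-SVP gave them, the barrier in electronic energy above the minimum at the reactant end of the path in the gas phase is 44.2 kcal/mol at B3LYP-D3(BJ)/def2-SVP, 45.6 kcal/mol at B3LYP/def2-SVP, 49.0 kcal/mol at M06-2X/def2-TZVP and 45.9 kcal/mol at ωB97M-V/def2-TZVP.

What about the two ends of the path? The step comes out with a reaction energy of -26.3 kcal/mol in electronic energy between the minima at the two ends of the path at B3LYP-D3(BJ)/def2-SVP in the gas phase. Next in the order stands a reaction energy of -25.5 kcal/mol in electronic energy between the minima at the two ends of the path at B3LYP/def2-SVP//B3LYP-D3(BJ)/def2-SVP in the gas phase. Then comes a reaction energy of -22.5 kcal/mol in electronic energy between the minima at the two ends of the path at M06-2X/def2-TZVP//B3LYP-D3(BJ)/def2-SVP in the gas phase. And the last level gives a reaction energy of -24.3 kcal/mol in electronic energy between the minima at the two ends of the path at ωB97M-V/def2-TZVP//B3LYP-D3(BJ)/def2-SVP in the gas phase.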